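One bond has to be made and one broken in `C[C:9](=O)[C@@:3]1(C)[CH:5]=[CH:8][C:7](C)=[CH:2]1>>C[C:9](=O)[C@@H:5]1[C:3](C)=[CH:2][C:7](C)=[CH:8]1`. C9-C5 forms. C9-C3 breaks. As drawn, from left to right, this step is a [1,5]-sigmatropic shift of an acyl group around a cyclopentadiene ring.

The reactant, `C[C:9](=O)[C@@:3]1(C)[CH:5]=[CH:8][C:7](C)=[CH:2]1`, has a ring of five carbons, running C3, C5, C8, C7, C2 and back to C3. Its two double bonds are C5-C8 and C7-C2, and C8-C7 is the single bond between them. C3 is the saturated ring carbon and carries no hydrogen. Its four neighbours are all carbons: C5 and C2 in the ring, a methyl group, and C9, the carbonyl carbon of an acetyl group. That makes C3 a quaternary carbon, and it is a stereocentre as drawn. C5, the atom that receives C9, is a doubly bonded ring carbon with one hydrogen and no other substituent. C8 and C2 each carry one hydrogen as well, and C7 carries the second methyl group on the ring. C9 has its oxygen and its own methyl group, and both stay on it from one side of the arrow to the other.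

As the acetyl group changes its ring partner, the ring bonds change too. C5-C8 drops to a single bond and C7-C2 drops to a single bond, while C3-C2 rises to a double bond and C8-C7 rises to a double bond.

The product, `C[C:9](=O)[C@H:5]1[CH:8]=[C:7](C)[CH:2]=[C:3]1C`, has its double bonds at C3-C2 and C8-C7. Its saturated ring carbon is now C5, a stereocentre bearing the acetyl group and a hydrogen, and C3 is now a doubly bonded ring carbon that keeps its methyl group.

Both barriers count from the reactant at its lowest located minimum, at B3LYP-D3(BJ)/def2-SVP, with geometries and harmonic frequencies of that level, as an ideal gas at 298.15 K and 1 atm; in this class one molecule passes through the saddle point. From electronic to Gibbs free energy a barrier adds three changes: zero-point energy, thermal enthalpy, and entropy times minus the temperature. In electronic energy 27.2 kcal/mol, in free energy 25.8 kcal/mol: this reaction's correction comes to -1.4 kcal/mol. Over 145 counted reactions of the class: a median of -0.6 kcal/mol, -1.4 kcal/mol to +0.1 kcal/mol for four in five; here it lies at the lower end of that range. Among these reactions a correction of -0.6 kcal/mol brought the electronic barrier to the one in free energy, within a margin of 0.8 kcal/mol, in at least four cases in five. Here: 26.6 kcal/mol with the median correction, 25.8 kcal/mol by the calculation: 0.8 kcal/mol apart, inside the margin.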